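`C[S@:8](=[O:3])[CH2:2][CH2:6]c1ccc(Br)cc1>>C[S:8][OH:3].Brc1ccc([CH:6]=[CH2:2])cc1`

`COC(OC)[CH2:6][CH2:2][S@:8](C)=[O:3]>>COC(OC)[CH:6]=[CH2:2].C[S:8][OH:3]`

Taken from left to right as drawn, the one reaction is a sulfoxide syn elimination and so is the other.

Both reactions share one reacting frame: a methyl sulfoxide whose sulfur S8 carries O3 and a two-carbon chain, with C2 bound to S8, C6 bound to C2, and H6 on C6. The left-hand side of each reaction holds that single molecule; the right-hand side holds two molecules. One of them is common to both reactions: S8 bears the methyl group and O3, and O3 bears the former H6. The other is a terminal alkene with C2 as its methylene end. In both members H6-O3 is the new bond, H6-C6 and C2-S8 are lost, and C6-C2 rises to a double bond. The sulfur-oxygen bond is drawn double on the left and single on the right. The one group that is changed stands directly on C6, an atom whose bonds change, on both sides of each reaction. In the 4-bromophenyl member it is joined to C6 through a ring carbon, and the bromine stands on the ring carbon opposite. In the dimethoxymethyl member it is a carbon bound to C6, and the two methoxy oxygens are attached to that carbon.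

Both reaction energies are defined alike: the difference between the separate, relaxed molecules of the two sides, with the left-hand side subtracted; what is compared throughout is the reaction energy at B3LYP-D3(BJ)/def2-SVP in the gas phase; which member has the lower, that is the more negative, reaction energy is said only for differences above 1.0 kcal/mol; structures are not part of the comparison: reactants and products are those of B3LYP-D3(BJ)/def2-SVP, and so are the harmonic frequencies; the conditions behind a free energy are an ideal gas at 1 atm for each molecule, and 298.15 K; two product molecules have more free motion than the one reactant had, and only the free energy counts that gain of entropy.

The reaction energies in electronic energy are 10.9 kcal/mol (the 4-bromophenyl member) and 14.9 kcal/mol (the dimethoxymethyl member): the 4-bromophenyl member is lower in reaction energy by 4.0 kcal/mol.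

In free energy, -4.6 kcal/mol is computed as the reaction energy of the 4-bromophenyl member, -1.1 kcal/mol as that of the dimethoxymethyl member; the difference comes to 3.5 kcal/mol, and the lower value belongs to the 4-bromophenyl member.

Subtracting the 4-bromophenyl member's reaction energy from the dimethoxymethyl member's gives the energy of a formal exchange: the dimethoxymethyl member's reaction forwards, the 4-bromophenyl member's backwards.

From electronic energy to free energy, -15.5 kcal/mol is the shift of the 4-bromophenyl member's reaction energy and -16.0 kcal/mol that of the dimethoxymethyl member's; that takes the difference from +4.0 kcal/mol to +3.5 kcal/mol: a change of 0.5 kcal/mol.

For 74 pairs from 69 reactions of the class, the median sizes are 15.5 kcal/mol for the shift of a reaction energy and 0.8 kcal/mol for the change of a difference; in eight pairs out of ten the change stays at 1.5 kcal/mol or less; a lower member can be named in electronic energy in 47 pairs: in free energy the same member is lower in 40, the other in none, and the call is too close in 7; this pair is part of that count.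

For one more pair from the class, estimate the difference in free energy by the one in electronic energy; eight times out of ten the two lie within 1.5 kcal/mol; in 40 of the 47 ranked pairs the lower member stays the same; the 0.8 kcal/mol of a difference compares with 15.5 kcal/mol for a reaction energy on its own: at least double; whether the harmonic treatment is right in itself, these counts do not say.

This pair: a change of 0.5 kcal/mol in the difference, within the 1.5 kcal/mol that covers eight pairs in ten; in electronic energy as in free energy, the lower reaction energy belongs to the 4-bromophenyl member.

How often such an estimate holds was counted on some computed cases of the class; for further cases it may hold less often.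

Oxidised sulfur needs a larger basis than def2-SVP. With the geometries unchanged, a better level, ωB97M-V/def2-TZVP, gives electronic reaction energies of +18.2 kcal/mol for the 4-bromophenyl member and +20.6 kcal/mol for the dimethoxymethyl member. In free energy that makes +2.7 kcal/mol for the 4-bromophenyl member and +4.6 kcal/mol for the dimethoxymethyl member, which is uphill, not downhill.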